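Note to self, starting from the groups on the reacting atoms in `CC(=O)[C:2]#[N+:5][O-:4].CC(C)N(C)[C:6]#[N:3]>>CC(=O)[c:2]1[n:5][o:4][c:6](N(C)C(C)C)[n:3]1`: C2 carries an acetyl group, its carbonyl carbon bonded straight to C2, and C6 carries an amine nitrogen with one methyl and one isopropyl group on it. The step drawn here, read from left to right, is a 1,3-dipolar cycloaddition of a nitrile oxide to a cyano group. The left molecule, `CC(=O)[C:2]#[N+:5][O-:4]`, has the chain C2, N5, O4, with C2-N5 drawn as a triple bond, a formal plus charge on N5 and a formal minus charge on O4. The right one, `CC(C)N(C)[C:6]#[N:3]`, has its triple bond between C6 and N3, and N3 carries nothing else. Two bonds form: C2-N3 joins the carbon end of the chain to the cyano nitrogen, and O4-C6 joins the oxygen end to the cyano carbon. At the saddle point the reacting atoms form a ring of five atoms. In the product, `CC(=O)[c:2]1[n:5][o:4][c:6](N(C)C(C)C)[n:3]1`, the formal charges are gone, and C2-N5 and N3-C6, both triple on the left, are ring bonds. C2 stands between N3 and N5, and C6 between N3 and O4. Every structure stays as optimised in the gas phase; a solvent model changes the energy alone; the zero of every barrier is the separated molecules; every barrier here is an electronic energy at B3LYP-D3(BJ)/def2-SVP. This step's barrier is 5.6 kcal/mol in the gas phase and 10.5 kcal/mol in a conductor-like polarizable continuum model of acetonitrile: the change of medium shifts the barrier by +4.9 kcal/mol. In the class as counted, 66 steps, the barrier shifts by a median of +3.7 kcal/mol, in eight of ten steps by +2.7 kcal/mol to +5.1 kcal/mol; this step belongs to those counted and lies within that span. Turning to a further step of this class, the class's rule gives that step's barrier in the conductor-like model of acetonitrile as the one in the gas phase plus 3.7 kcal/mol, in most cases within 1.4 kcal/mol, the farthest that the span runs from its median; such a margin leaves the continuum model's own error aside. On the present step 5.6 kcal/mol plus 3.7 kcal/mol comes out at 9.3 kcal/mol, beside 10.5 kcal/mol computed in the conductor-like model of acetonitrile, a distance of 1.2 kcal/mol, inside the margin; without the 3.7 kcal/mol of the rule the gap is 4.9 kcal/mol.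

How often such an estimate holds was counted on some computed cases of the class; for further cases it may hold less often.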